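This case is best approached from the drawing. The reactant `c1ccc([C:9]2(c3ccccn3)[N:7]=[N:2][CH2:4][S:3]2)nc1` is a five-membered ring. Both pyridyl groups sit on C9, which is also bonded to S3 and N7. C4 is a methylene carbon between S3 and N2, and N2 and N7 share the double bond of the ring. As drawn, the step is `c1ccc([C:9]2(c3ccccn3)[N:7]=[N:2][CH2:4][S:3]2)nc1>>c1ccc([C-:9](c2ccccn2)[S+:3]=[CH2:4])nc1.[N:7]#[N:2]`. As drawn, from left to right, this step is a loss of dinitrogen from a 2,5-dihydro-1,3,4-thiadiazole to a reactive thiocarbonyl ylide, which goes on to a thiirane in the Barton-Kellogg olefination. Two ring bonds break, C4-N2 and N7-C9, which leaves `N#N` and the open species `[CH2:4]=[S+:3][C-:9](c1ccccn1)c1ccccn1`, with C4 and C9 both on S3.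

The forecaster reasoned that each pyridyl group could delocalize negative charge or radical character away from C9. Stretching N7-C9 should therefore build up a centre stabilized by both aryl groups, and that bond should lengthen first. C4 should receive no comparable help, so C4-N2 was expected to lag and break only once the dinitrogen unit had largely formed. The forecaster expected a single stage with no genuine intermediate, since the release of dinitrogen should carry the opening ring straight on to the ylide. The forecaster judged the step exothermic, so the transition state should sit roughly midway. The forecaster argued that aryl stabilization should ease the barrier, but that breaking a carbon-nitrogen sigma bond should still cost energy.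

Two conventions apply from here on. Barriers are counted from the minimum at the reactant end of the path; unless something else is named they are given in electronic energy, in the gas phase, at B3LYP-D3(BJ)/def2-SVP. The bond orders are of Wiberg's kind, in the IAO basis and the charges are IAO charges.

The bonds to watch along the path are C4-N2 and N7-C9. 2% into the stretch of the path in which the bonds change, the electronic energy at B3LYP-D3(BJ)/def2-SVP in the gas phase stands at 5.7 kcal/mol above the minimum at the reactant end of the path; C4-N2 is 1.47 Å long (bond order 1.00), N7-C9 is 1.60 Å long (0.86).

Where does the transition state lie? The transition state lies at 52% of the stretch of the path in which the bonds change. The blind forecast that the transition state would be central holds: judged by how far the bond changes have come at the transition state, 56% on average (under 40% early, over 60% late), the transition state is central; the per cent of the stretch says where it lies on the way, which is another measure. As to the course of the path, the blind forecast that the path would run in one stage holds: the path runs in one stage.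

And do C4-N2 and N7-C9 change together or one after the other? The forecast that N7-C9 would change before C4-N2 along the path has the numbers leaning in its favour: they put N7-C9 ahead, though not by enough on every measure for a firm call. N7-C9 reaches half of its change at 36% of the stretch of the path in which the bonds change, and C4-N2 reaches half of its change at 55% of that stretch.

How high is the barrier? The calculation gives a barrier of 26.7 kcal/mol in electronic energy above the minimum at the reactant end of the path at ωB97M-V/def2-TZVP//B3LYP-D3(BJ)/def2-SVP in the gas phase. The profile of the path itself has a barrier of 19.8 kcal/mol in electronic energy above the minimum at the reactant end of the path at B3LYP-D3(BJ)/def2-SVP in the gas phase. The blind forecast of 26.0 kcal/mol for the barrier in electronic energy above the minimum at the reactant end of the path at B3LYP-D3(BJ)/def2-SVP in the gas phase was 6.2 kcal/mol too high.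

Then look again at C4-N2 and N7-C9. 73% into the stretch of the path in which the bonds change, the electronic energy at B3LYP-D3(BJ)/def2-SVP in the gas phase stands at 12.7 kcal/mol above the minimum at the reactant end of the path; C4-N2 is 2.21 Å long (bond order 0.21), N7-C9 is 2.42 Å long (0.14). At 73% of that stretch the path is not yet at its end: the energy there lies 15.5 kcal/mol above the minimum at the product end of the path. The calculation finds a -2.8 kcal/mol reaction energy in electronic energy between the minima at the two ends of the path at B3LYP-D3(BJ)/def2-SVP in the gas phase.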